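What does the closure in `CC[C:8](CC)=[O+:6][O-:4]>>CC[C:8]1(CC)[O:6][O:4]1` involve, and how much does its barrier depend on the calculation?

The step drawn here, read from left to right, is a closure of a carbonyl oxide to a dioxirane.

The bond to be made is C8-O4; the bond to be reduced is C8-O6, which drops to a single bond. In the reactant, C8 carries two ethyl groups and a double bond to O6, and it has no hydrogen. O6 bears a formal positive charge and a single bond to O4, the terminal oxygen, which bears a formal negative charge. What is new in the product is a three-membered ring of C8, O6 and O4. C8 now bears four single bonds, two to the ethyl groups and two to oxygen, and O6 and O4 are each neutral, with two single bonds apiece.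

Barriers from the reactant at its lowest located minimum, in electronic energy, in the gas phase, on geometries optimised at B3LYP-D3(BJ)/def2-SVP. 24.3 kcal/mol at M06-2X/def2-TZVP, 21.7 kcal/mol at ωB97M-V/def2-TZVP: this step's barrier moves by -2.6 kcal/mol between the two. The median move among 32 steps of its class computed alike is -2.5 kcal/mol; eight of ten are found in the span from -2.8 kcal/mol to -2.3 kcal/mol: this step lies inside that span. On a next step computed alike the M06-2X/def2-TZVP barrier and the class's median together estimate the barrier that ωB97M-V/def2-TZVP would give, allowance 0.3 kcal/mol: the sum lay that near in eight of ten or more of the steps counted. This step's own barriers, 24.3 kcal/mol at M06-2X/def2-TZVP and 21.7 kcal/mol at ωB97M-V/def2-TZVP, differ by 2.6 kcal/mol; counting the median in, the sum is 21.8 kcal/mol, the distance 0.1 kcal/mol: within the allowance. This step is itself among the 32 steps counted.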